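`[CH3:5][OH:4].Fc1cc(F)cc(C[CH:3]=[O:6])c1`

Which of the bonds H5-C3, H4-O6, H5-C5 and O4-H4 have to be made, and which have to be broken, in `[CH3:5][OH:4].Fc1cc(F)cc(C[CH:3]=[O:6])c1>>[CH2:5]=[O:4].Fc1cc(F)cc(C[CH2:3][OH:6])c1`? H5-C3 and H4-O6 form; H5-C5 and O4-H4 break. Two further bonds change their order: C5-O4 rises to a double bond, and C3-O6 drops to a single bond.

As drawn, from left to right, this step is an uncatalysed transfer of two hydrogens from an alcohol to a carbonyl group.

What are the two molecules on the left? `[CH3:5][OH:4]` is methanol: C5 is joined to O4, O4 carries H4, and H5 is one of the three hydrogens on C5. `[O:6]=[CH:3]Cc1cc(F)cc(F)c1` is an aldehyde: C3 is double-bonded to O6, and it carries one hydrogen and a methylene group.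

What stands on the right? `[CH2:5]=[O:4]` is formaldehyde, with two hydrogens left on C5 and a double bond between C5 and O4. `[OH:6][CH2:3]Cc1cc(F)cc(F)c1` is the alcohol with the carbon skeleton of the aldehyde: C3 now carries two hydrogens, one of them the former H5, along with the methylene group and O6, and O6 carries the former H4.

Where does each hydrogen travel? H5 passes from C5 to C3, so it moves between two carbon atoms. H4 passes from O4 to O6, so it moves between two oxygen atoms. The methanol gives up one hydrogen from its carbon and one from its oxygen, and the aldehyde takes one on its carbon and one on its oxygen.

Which groups sit on or next to the reacting atoms? On the methanol side the answer is short: besides O4, C5 bears hydrogens alone, and besides C5, O4 bears H4 alone. On the aldehyde side, O6 is bonded to C3 alone, and the methylene group stands next to C3. That methylene group is joined to a benzene ring. The ring carries two fluorine atoms, each meta to the ring carbon that bears the methylene group, and the two are meta to each other. Between C3 and the ring stands that single methylene group.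

Energies are electronic, at B3LYP-D3(BJ)/def2-SVP in the gas phase, counted from the complex of the two partners; how far a bond has come means the share made of its change in Wiberg bond order between the path's two ends.

30.8 kcal/mol up to the saddle point, +3.0 kcal/mol from end to end of the path.

The saddle point in numbers: H5-C3 1.34 Å (bond order 0.47), H4-O6 1.19 Å (bond order 0.43), H5-C5 1.36 Å (bond order 0.46) and O4-H4 1.19 Å (bond order 0.44).

The 40 steps of its class, computed alike, have a median of 51% for how far the four forming and breaking bonds have come at the saddle point, and eight of ten lie between 47% and 54%; here it is 51% on the mean: this step lies inside that span.

Of these steps the half with a reaction energy of +5.8 kcal/mol or under has its saddle points at a median of 50%, the other half at 53%: in this class the bonds have come less far at the saddle points of the less uphill steps; this step is of the less uphill half.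

From class to class: of the 116 classes computed alike, the third whose median reaction energies are the most downhill (-107.7 kcal/mol to -31.9 kcal/mol) has its classes' saddle points at a median of 27%, the middle third 40%, the third at the uphill end (-6.0 kcal/mol to +37.8 kcal/mol) 51%; this step's class, at +5.8 kcal/mol, is of the last third; for related steps textbooks know this direction, the more downhill the earlier the saddle point, as the Hammond postulate.

A next step of this step's class has 4 points to allow for around the class's median: eight of ten or more of its steps keep within that; less far the less uphill that next step is.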